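`[RhH:1]<-1(<-[P](C)(c2ccccc2)C)(<-[C-:2]#[O+])(<-[CH2:5]=[CH:4]1[C@H](c1ccc(cc1)O)CC(=O)c1ccc(cc1)O)<-[C-]#[O+]`

A: The organic partner is a terminal alkene, held side-on at Rh1 through C4 and C5. A hydroxyphenyl ring sits on the carbon attached to C4, and the chain runs on to a ketone that carries another hydroxyphenyl ring.

B: Here is the step, start to end: `[RhH:1]<-1(<-[P](C)(c2ccccc2)C)(<-[C-:2]#[O+])(<-[CH2:5]=[CH:4]1[C@H](c1ccc(cc1)O)CC(=O)c1ccc(cc1)O)<-[C-]#[O+]>>[Rh:1](<-[C-:2]#[O+])(<-[C-]#[O+])(<-[P](C)(C)c1ccccc1)[C@H:4]([CH3:5])[C@H](c1ccc(O)cc1)CC(c1ccc(O)cc1)=O` At the start Rh1 bears dimethylphenylphosphine and two carbon monoxide ligands. H1 sits on Rh1 as the hydride.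

A: And the event itself?

B: What happens here is an insertion of an alkene into a rhodium-hydrogen bond that gives the branched alkyl.

A: Which bonds take part?

B: As drawn, C5-H1 forms, and Rh1-H1 and Rh1-C5 break.

A: Where do the structures come from?

B: Both geometries and energies are those of OrbMol v2, a neural network potential.

A: Tell me the forecast first.

B: The forecaster saw the kind of step, the drawing and a short note on the start, and no number. It took the start for a full-shell hydride whose alkene lay roughly perpendicular to the bond between Rh1 and H1, and it reasoned that the alkene had to turn until C5 sat beside H1 while C4 swung toward the future metal-alkyl site. That turn cost back-donation from the metal, and it placed much of the barrier in this loss together with the bending of the hydride toward C5. Hydride migration itself looked easy on rhodium, with the spherical hydrogen orbital bonding to both partners at once, and it pictured a compact saddle point with H1 still firmly on Rh1. The branched route put the metal on C4 under a bulky substituent that crowded the carbonyls and the phosphine, and this pushed its barrier above that of a simple linear insertion. The product looked like an electron-poor secondary alkyl, perhaps with a weak agostic contact, whose new bonds offset the lost hydride and alkene while hindrance and the open site cancelled most of the gain. It therefore called the step about thermoneutral, slightly uphill.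

A: How does the calculated start look?

B: At the start the alkene lies across the line from Rh1 to H1, so its turn is part of the climb. Rh1-H1 is 1.56 Å in the reactant form and 1.62 Å at the saddle. For Rh1-H1 at the saddle point the forecast was 1.63 Å, 0.01 Å too long.

A: And the carbon side?

B: At the transition state Rh1-C5 reads 2.26 Å. C5-H1 passes from 1.60 Å at the saddle point to 1.09 Å in the product form. On C5-H1 in the transition state the forecaster gave 1.70 Å, which is 0.10 Å too long.

A: How does C4 sit?

B: Rh1-C4 comes to 2.16 Å at the saddle point. C4-C5 goes from 1.40 Å through 1.42 Å at the saddle point to 1.53 Å.

A: And the angles around H1?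

B: At the saddle point the angle C4-Rh1-H1 comes to 78°, and the angle Rh1-H1-C5 is 89° at the saddle point.

A: What about the carbonyl on C2?

B: Rh1-C2 reads 1.97 Å in the transition structure, against 1.93 Å in the reactant form and 1.89 Å in the product form.

A: What stands behind the energies?

B: OrbMol v2 aims to copy ωB97M-V/def2-TZVPD, and a small network trained at that level on like steps corrected the electronic energies.

A: Give me their footing, then the barrier.

B: The measure is gas-phase electronic energy, from the starting minimum. The complex makes a climb of 15.6 kcal/mol to the saddle point. A single starting conformer stands behind the barrier. The guess for the barrier, 12.0 kcal/mol, was 3.6 kcal/mol too low. The calculation also gives 21.0 kcal/mol for the reverse step.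

A: Where does the step end?

B: Counted from the start, the final form is 5.4 kcal/mol lower. For end minus start the guess came to 1.0 kcal/mol, 6.4 kcal/mol too high.

A: What lies outside these numbers?

B: Electronic energies hold no zero-point energy, while a hydrogen moves in this step. Forms with the ligands rearranged were not computed. The earlier and later steps of the cycle were not calculated.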